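A: Start from the drawing, `C[C@@H:9]([O:7]O)[C@@H:1](C)[NH2:4]`. C1 and C9 are neighbours. Each carries a methyl group and a hydrogen. C1 bears the amino nitrogen N4, and C9 bears O7, the inner oxygen of the hydroperoxy group.

B: And the product?

A: `C[C@H:9]([NH2:4])[C@H:1](C)[O:7]O`. The two groups have traded carbons. C9-O7 breaks and C1-N4 breaks, while C9-N4 forms and C1-O7 forms. The four reacting atoms make a ring of four atoms at the transition state.

B: The connectivity of the product looks the same as that of the reactant. What would one make of that with no computer at hand?

A: The forecaster reasoned that the exchange is degenerate, so the path should be symmetric about its midpoint. It reasoned that the transition state should therefore sit at the middle. The forecaster argued that the bond changes would have to run together, with neither breaking bond in front. A path in one stage, with no intermediate, was expected from the same symmetry.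

B: And the height?

A: The forecaster pictured both heteroatoms bridging the two carbons at once. It reasoned that neither nitrogen nor oxygen could offer an empty orbital to support such a bridge, and that the carbons would give up two strong bonds in the same move. The forecaster thought the methyl groups and the oxygen-oxygen bond would bring no relief. It therefore expected a barrier out of thermal reach.

B: Then walk the path. Conventions, please, so that I know what I am reading.

A: For the energies, barriers are counted from the minimum at the reactant end of the path; unless something else is named they are given in electronic energy, in the gas phase, at B3LYP-D3(BJ)/def2-SVP. For the bonding, by bond order is meant the Wiberg bond order in the IAO basis, by charge the IAO charge.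

B: Where do N4 and O7 stand at the reactant end of the stretch?

A: Look at the four distances around the ring: 1% into the stretch of the path in which the bonds change, the electronic energy at B3LYP-D3(BJ)/def2-SVP in the gas phase stands at 24.2 kcal/mol above the minimum at the reactant end of the path; C9-N4 is 2.25 Å long (bond order 0.06), C1-O7 is 2.47 Å long (0.01), C9-O7 is 1.71 Å long (0.79), C1-N4 is 1.47 Å long (0.99).

B: Now I want the top. Where does it lie?

A: On the location, the blind forecast that the transition state would be central holds: judged by how far the bond changes have come, the transition state is central.

B: How high is it?

A: The calculation finds a 76.8 kcal/mol barrier in electronic energy above the minimum at the reactant end of the path at B3LYP-D3(BJ)/def2-SVP in the gas phase. A single-point energy on the same geometry gives a 74.5 kcal/mol barrier in electronic energy above the minimum at the reactant end of the path at ωB97M-V/def2-TZVP//B3LYP-D3(BJ)/def2-SVP in the gas phase.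

B: So how did the estimate of the height do?

A: The blind forecast of 72.0 kcal/mol for the barrier in electronic energy above the minimum at the reactant end of the path at B3LYP-D3(BJ)/def2-SVP in the gas phase came out 4.8 kcal/mol too low.

B: Next the sequence. Which pairs of bonds can be ranked at all?

A: For the two bonds of O7, along the path C9-O7 changes before C1-O7. For the two breaking bonds, along the path C1-N4 lags behind C9-O7.

B: And the two forming bonds?

A: Along the path C1-O7 lags behind C9-N4.

B: What does that leave of the call on the sequence?

A: As to that call, the blind forecast that the two bonds would change together along the path is one that the numbers lean against: of the two breaking bonds, they put C9-O7 ahead of C1-N4, though not by enough on every measure for a firm call.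

B: Does the profile show any pause between the ends?

A: Regarding the profile's form, the forecast that the path would run in one stage holds: the path has a single stage.

B: Finish at the product end. I want the same four distances again, with the energy.

A: There the ring atoms stand as follows in the optimised path: 99% into the stretch of the path in which the bonds change, the electronic energy at B3LYP-D3(BJ)/def2-SVP in the gas phase stands at 24.2 kcal/mol above the minimum at the reactant end of the path; C9-N4 is 1.47 Å long (bond order 0.99), C1-O7 is 1.71 Å long (0.79), C9-O7 is 2.47 Å long (0.01), C1-N4 is 2.25 Å long (0.06).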